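`C[N:8]([N:3]=O)[CH:9](C)[C:6](=O)O`

Start at the nitrogen N8 of `C[N:8]([N:3]=O)[CH:9](C)[C:6](=O)O`. It carries three groups: a methyl group, the nitroso group through N3, and the carbon C9. N3 is joined to N8 by a single bond and holds its oxygen by a double bond. Next door, C9 bears a hydrogen, a methyl group and the carboxylic acid carbon C6, which has a carbonyl oxygen and a hydroxyl group of its own. The molecule is neutral, with no formal charge on any atom, and it is an open chain with no ring as drawn. The step as drawn is `C[N:8]([N:3]=O)[CH:9](C)[C:6](=O)O>>C/[N:8]=[CH:9]/C.O=[N:3][C:6](=O)O`. The steps of its class are taken from two public data sets and computed anew: those in which the same pattern of bonds between the same elements forms, breaks and changes in order.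

One molecule goes in and two come out. Two bonds break and one forms. C9-C6 breaks, and the carboxylic acid carbon parts from C9. N8-N3 breaks, and the nitroso group parts from N8. C6-N3 forms, and the two departing groups leave as one molecule. At the saddle point a ring of four atoms is made up of the reacting atoms C6, N3, N8 and C9. No hydrogen changes place in this step, and C9 keeps the one it started with. C9-N8 rises to a double bond, which gives the imine `C/[CH:9]=[N:8]/C`. The other product is `O=[N:3][C:6](=O)O`, in which C6 now bears N3 where it once bore C9.

Both barriers are electronic energies in the gas phase, counted from the minimum at the reactant end of the path, on geometries from B3LYP-D3(BJ)/def2-SVP. From M06-2X/def2-TZVP to ωB97M-V/def2-TZVP this step's barrier goes from 64.5 kcal/mol to 64.8 kcal/mol: by +0.3 kcal/mol. For that change the class's median is -1.0 kcal/mol over 48 steps computed alike; eight of ten lie between -1.9 kcal/mol and 0.0 kcal/mol; this step lies over the upper end of that span. For a next step of this class computed alike: add the class's median to the barrier at M06-2X/def2-TZVP and allow for 1.0 kcal/mol: in eight of ten or more of these steps the sum lay that near the barrier at ωB97M-V/def2-TZVP. For this step the sum did not come within the allowance: 63.5 kcal/mol, 1.3 kcal/mol from its barrier at ωB97M-V/def2-TZVP; taken as it is, the barrier at M06-2X/def2-TZVP misses that at ωB97M-V/def2-TZVP by 0.3 kcal/mol; this step is one of the 48 steps counted.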